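Let us put the step on the board, with its labels: `CCC(=O)[C@@:1](C(C)C)([C:5](=[O:2])[O-:9])[N+:6](=O)[O-]>>CCC(=O)[C:1](C(C)C)=[N+:6]([O-])[O-].[C:5](=[O:2])=[O:9]`. One bond has to break: C5-C1. O9-C5 rises to a double bond, and so does C1-N6, while the N=O bond of the nitro group drops to a single bond. The step drawn here, read from left to right, is a loss of carbon dioxide from a nitroacetate anion.

We read the left side atom by atom. C1 carries four groups: the isopropyl group, the carbonyl group of the ketone, the nitro group through N6, and the carboxylate carbon C5. C5 holds O2 and O9, the negative charge is drawn on O9, and N6 bears a positive charge. On the right side C5, O2 and O9 stand apart as carbon dioxide. C1 keeps the isopropyl group and the ketone carbonyl, and N6 now carries two oxygens drawn with negative charge. The drawing shows no new pair of bonded atoms.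

In the calculation the transition state has the s-trans shape: the carbonyl group on C1 has its oxygen on the side of its bond to C1 away from the forming double bond C1-N6.

Now we turn from the drawing to the path, and two conventions go on the board. For the energies, what follows is electronic energy at B3LYP-D3(BJ)/ma-def2-SVP (with p functions on hydrogen) in a conductor-like polarizable continuum model of water, with each barrier counted from the minimum at the reactant end of the path, wherever nothing else is named; the geometries were optimised in that medium too. For the bonds, charges are IAO charges and bond orders are Wiberg bond orders in the IAO basis. The path has a single stage.

How long is C5-C1 near the start of the stretch? 1% of the way along the stretch of the path in which the bonds change, the electronic energy at B3LYP-D3(BJ)/ma-def2-SVP (with p functions on hydrogen) in a conductor-like polarizable continuum model of water lies 1.9 kcal/mol above the minimum at the reactant end of the path; C5-C1 measures 1.66 Å (bond order 0.77).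

Where does the transition state lie? The transition state is reached at 49% of the stretch of the path in which the bonds change.

How high is that saddle point? The calculation gives a barrier of 7.2 kcal/mol in electronic energy above the minimum at the reactant end of the path at B3LYP-D3(BJ)/ma-def2-SVP (with p functions on hydrogen) in a conductor-like polarizable continuum model of water. Beside it stands a barrier of 10.8 kcal/mol in electronic energy above the minimum at the reactant end of the path at ωB97M-V/def2-TZVP//B3LYP-D3(BJ)/ma-def2-SVP (with p functions on hydrogen) in a conductor-like polarizable continuum model of water.

How far has the bond change come at the saddle point? Judged by how far the bond change has come at the transition state, 56% (under 40% early, over 60% late), the transition state is central; the per cent of the stretch says where it lies on the way, which is another measure.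

And where along the stretch do we find the midpoint of the change in C5-C1? C5-C1 is half changed at 44% of the stretch of the path in which the bonds change.

How long has C5-C1 become near the far end of the stretch? 94% of the way along the stretch of the path in which the bonds change, the electronic energy at B3LYP-D3(BJ)/ma-def2-SVP (with p functions on hydrogen) in a conductor-like polarizable continuum model of water lies 2.6 kcal/mol above the minimum at the reactant end of the path; C5-C1 measures 2.51 Å (bond order 0.06).

From the point at 94% of that stretch the energy has 5.9 kcal/mol yet to fall to the minimum at the product end of the path. The step comes out with a -3.3 kcal/mol reaction energy in electronic energy between the minima at the two ends of the path at B3LYP-D3(BJ)/ma-def2-SVP (with p functions on hydrogen) in a conductor-like polarizable continuum model of water.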